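The forecaster thought of the negative nitrogen at once. I write the step out before anything else: `COC(=O)[N-:9][N+:1](C)=[CH2:2].CC(=O)[C:8](C)=[CH2:3]>>COC(=O)[N:9]1[N:1](C)[CH2:2][C@:8](C)(C(C)=O)[CH2:3]1`.

As drawn, from left to right, this step is a 1,3-dipolar cycloaddition of an azomethine imine to an alkene.

Partner A is `[CH2:2]=[N+:1](C)[N-:9]C(=O)OC`, which bears N1, C2 and N9, and partner B is `[CH2:3]=[C:8](C)C(C)=O`, which bears C3 and C8.

I read the structures next. N9 carries the formal negative charge and an ester group. N1 bears a methyl group and stands between N9 and C2. C2 is a methylene end, double-bonded to N1. In the alkene, C3 is the unsubstituted end of the double bond. C8 is the other end and bears a methyl and an acetyl group. Two bonds must form: C2-C8 and N9-C3. The product as drawn holds a five-membered ring.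

Now I retrace the forecast. The forecaster reasoned that N9 would be the most nucleophilic atom present. It thought the ester group would drain that charge only in part. The forecaster judged C3 to be the natural target for N9, as the electron-poor end conjugated to the acetyl group. C2-C8 was thought to face a weaker electronic drive. The forecaster reasoned that C8 would become a quaternary center. It expected C2-C8 to stay the longer of the two forming bonds at the saddle point.

The barrier comes next in that reasoning. The forecaster assumed that the ester group would stabilize the dipole. It reasoned that the methyl group on C8 would deactivate the alkene. Both features should add to the barrier. The forecaster concluded that both forming bonds would still be long at the saddle point. It inferred an early transition state with the ring far from closed.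

That is the forecast. I turn to the calculation and take one item at a time.

The shape of the path comes before any detail. The path runs in two stages through a single transition state, with no minimum between them.

I start at the nitrogen end. The optimised saddle point has N9-C3 measuring 2.06 Å at the transition state. The forecast of 2.15 Å for N9-C3 is 0.09 Å longer than the calculated value and counts as a hit. That same bond finishes as N9-C3 measuring 1.47 Å at the product end of the path.

Now the carbon end. This contact shows C2-C8 measuring 2.47 Å at the transition state. The forecast of 2.60 Å for C2-C8 is 0.13 Å longer than the calculated value and counts as a hit. The finished bond comes to C2-C8 measuring 1.57 Å at the product end of the path.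

Lengths are one measure. I want bond orders as well. The bond orders are of Wiberg's kind, in the IAO basis and the charges are IAO charges, at B3LYP-D3(BJ)/def2-SVP.

The saddle point carries a bond order of 0.39 for N9-C3 at the transition state and a bond order of 0.22 for C2-C8. The two bonds drawn double in the reactants stand at a bond order of 1.48 for C2-N1 and a bond order of 1.45 for C8-C3. N9-C3 has made 36% of its change in bond order, and C2-C8 has made 21% of its change in bond order. On average the two forming bonds stand at 29% of their change in bond order, with a synchronicity of 0.73 at the transition state.

Where does that place the saddle point on the path? The blind forecast that the transition state would be early holds: this is an early transition state.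

Charge is my next stop. Partner A has given up 0.13 e of charge at the transition state, and partner B has taken up 0.13 e of charge at the transition state. I check the atoms one by one. N9 runs from a charge of -0.36 e on N9 at the reactant end of the path to a charge of -0.27 e on N9 at the transition state. C3 runs from a charge of -0.21 e on C3 at the reactant end of the path to a charge of -0.18 e on C3 at the transition state.

Then the frontier orbitals. The pair I look at is the HOMO of partner A at -6.0 eV at B3LYP-D3(BJ)/def2-SVP and the LUMO of partner B at -1.5 eV at B3LYP-D3(BJ)/def2-SVP. The gap from the HOMO of partner B to the LUMO of partner A at B3LYP-D3(BJ)/def2-SVP, 5.2 eV, is larger than the gap from the HOMO of partner A to the LUMO of partner B at B3LYP-D3(BJ)/def2-SVP, 4.5 eV.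

Energies come last for me. What follows is electronic energy at ωB97X-D/def2-TZVP on geometries from B3LYP-D3(BJ)/def2-SVP in the gas phase wherever nothing else is named, with each barrier counted from the complex of the two partners.

I begin with the price of reshaping each partner. The electronic distortion energy of partner B at B3LYP-D3(BJ)/def2-SVP in the gas phase, 8.6 kcal/mol, is larger than that of partner A, 6.1 kcal/mol. Against that stands an electronic interaction energy of -19.4 kcal/mol between the two distorted partners at the transition state at B3LYP-D3(BJ)/def2-SVP in the gas phase.

The step as a whole delivers a -41.1 kcal/mol reaction energy in electronic energy between the minima at the two ends of the path at ωB97X-D/def2-TZVP//B3LYP-D3(BJ)/def2-SVP in the gas phase.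

One question remains: how high is the climb? Keeping the structures of the saddle point and of the minima on both sides as B3LYP-D3(BJ)/def2-SVP gave them, the barrier in electronic energy above the complex of the two partners in the gas phase is 3.7 kcal/mol at B3LYP-D3(BJ)/def2-SVP, 4.3 kcal/mol at B3LYP-D3(BJ)/6-31G(d), 5.7 kcal/mol at M06-2X/6-311+G(d,p), 4.6 kcal/mol at ωB97X-D/def2-SVP and 7.3 kcal/mol at ωB97X-D/def2-TZVP. The blind forecast of 15.0 kcal/mol for the barrier in electronic energy above the complex of the two partners at ωB97X-D/def2-TZVP//B3LYP-D3(BJ)/def2-SVP in the gas phase lies 7.7 kcal/mol over the calculated value.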